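`CCC(=O)[C@H:1]([CH:9]=[CH2:7])[N+:8](C)(C)[O-:6]`

C1 is a stereocentre: it bears one hydrogen, and its other bonds go to the carbonyl carbon of an ethyl ketone, to the vinyl group made up of C9 and C7, and to N8. N8 carries two methyl groups and a formal positive charge, and O6, bonded to it, carries a formal negative charge. The step as drawn is `CCC(=O)[C@H:1]([CH:9]=[CH2:7])[N+:8](C)(C)[O-:6]>>CCC(=O)/[CH:1]=[CH:9]/[CH2:7][O:6][N:8](C)C`. As drawn, from left to right, this step is a [2,3]-Meisenheimer rearrangement of an allylic amine oxide. The reactant, `[CH2:7]=[CH:9][C@@H:1](C(=O)CC)[N+:8](C)(C)[O-:6]`, is one overall neutral molecule with those two opposite formal charges on neighbouring atoms. The product, `CCC(=O)/[CH:1]=[CH:9]/[CH2:7][O:6][N:8](C)C`, is also one molecule, with no formal charge on any atom. It is an open-chain unsaturated ketone, and the end of its chain carries a dimethylamino group bound through oxygen. The new bond is C7-O6, which joins the end carbon of the former vinyl group to the oxide oxygen. The bond that is gone is C1-N8, the link between nitrogen and the carbon next to the carbonyl. C9-C1 rises to a double bond, drawn trans, and this double bond stands directly on the ketone carbonyl. C7-C9 drops to a single bond, and C7 is now a methylene group. On the product side, C1 is no stereocentre.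

A single level serves throughout, B3LYP-D3(BJ)/def2-SVP in the gas phase, for geometries and harmonic frequencies too; the two reaction energies told here are taken between the reactant and the product, each at its lowest located minimum, as the product side's energy less the reactant side's; throughout this class one molecule becomes another; free energies are for ideal gases at 298.15 K, each species at 1 atm; the entropy term of a correction is minus that temperature times the change of entropy, so a loss of entropy gives it a plus sign. This step's reaction energy is -17.9 kcal/mol in electronic energy and -20.7 kcal/mol in free energy: a correction of -2.8 kcal/mol. Of this correction -0.2 kcal/mol is zero-point energy and thermal enthalpy and -2.6 kcal/mol the entropy term. Taking every class together, over 17,607 computed steps in which one molecule becomes another, none larger than 26 non-hydrogen atoms, the corrections have their median at +0.1 kcal/mol; -1.6 kcal/mol to +3.1 kcal/mol holds four in five; for a step whose class is not counted, that gives the rule by the count of molecules: the electronic reaction energy as it stands, margin 3.0 kcal/mol. Narrowed to this class (91 counted steps) the median correction is -1.8 kcal/mol and four in five fall between -2.5 kcal/mol and -1.0 kcal/mol; this step lies under that range. To estimate the reaction energy in free energy of a further step of this class, take 1.8 kcal/mol off its electronic reaction energy and allow a margin of 0.8 kcal/mol, and at least four in five of the counted corrections lie that near the median; what the margin covers is the correction's spread, not the error of a reaction energy. This step by the count of molecules: -17.9 kcal/mol unchanged, against -20.7 kcal/mol from the calculation, a gap of 2.8 kcal/mol, inside the count's margin of 3.0 kcal/mol. The class's rule yields -17.9 kcal/mol less 1.8 kcal/mol, that is -19.7 kcal/mol, and leaves 1.0 kcal/mol to the computed -20.7 kcal/mol: outside the class's margin of 0.8 kcal/mol; the nearer estimate is the class's.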